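Let us put the step on the board: `CC(C)C(C(C)C)[S@H+:2][SiH2-:3]>>CC(C)C(C(C)C)[S:2][SiH3:3]`. The step drawn here, read from left to right, is a shift of a hydrogen from sulfur to silicon in the Lewis adduct of a silylene with a single thiol molecule, the second half of the insertion into the S-H bond, computed in the gas phase.

We begin at the reactant end of the path, with the left-hand structure and our chalk still on S2. Here S2 has three partners: the carbon of the alkyl group, Si3 and H2. That alkyl carbon carries two isopropyl groups, and they are drawn alike on both sides of the arrow. S2 bears the formal positive charge. Si3 bears the formal negative charge and holds two hydrogens of its own beside its bond to S2.

Now we look across the arrow. On the right, S2 has two partners, the alkyl carbon and Si3, and Si3 holds three hydrogens, one of them the former H2. Both formal charges are gone from the drawing. So the bookkeeping is short: S2-H2 breaks and Si3-H2 forms. H2 passes between two atoms that are joined to each other in the structure as drawn.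

The drawing gives us the two ends and leaves the way between them open. We take the open matters one at a time, walking from the reactant end toward the product end.

Two conventions go on the corner of the board. Energies are given in electronic energy at B3LYP-D3(BJ)/def2-SVP in the gas phase and a barrier is counted from the minimum at the reactant end of the path, unless something else is named. Likewise, the bond orders are of Wiberg's kind, in the IAO basis.

We put a finger on H2 and take its distances to Si3 and to S2. 28% of the way along the stretch of the path in which the bonds change, the electronic energy at B3LYP-D3(BJ)/def2-SVP in the gas phase lies 11.6 kcal/mol above the minimum at the reactant end of the path; Si3-H2 measures 1.96 Å (bond order 0.19), S2-H2 measures 1.40 Å (0.78).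

Where does the transition state lie? The transition state is reached at 61% of the stretch of the path in which the bonds change.

How high is the top of the climb? The calculation finds a 14.6 kcal/mol barrier in electronic energy above the minimum at the reactant end of the path at B3LYP-D3(BJ)/def2-SVP in the gas phase. Beside it stands an 18.0 kcal/mol barrier in electronic energy above the minimum at the reactant end of the path at ωB97M-V/def2-TZVP//B3LYP-D3(BJ)/def2-SVP in the gas phase.

How far have the two bonds moved by that point, counted in bond order? At the transition state the two forming and breaking bonds stand, on average, at 58% of their change in bond order; under 40% counts as early and over 60% as late, so it is central; the per cent of the stretch measures something else, the place on the way. Along the path the bonds change in one stage.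

Beyond the transition state we keep our finger on H2, between S2 and Si3. 93% of the way along the stretch of the path in which the bonds change, the electronic energy at B3LYP-D3(BJ)/def2-SVP in the gas phase lies 9.0 kcal/mol above the minimum at the reactant end of the path; Si3-H2 measures 1.51 Å (bond order 0.85), S2-H2 measures 1.97 Å (0.13).

The path goes on beyond the point at 93% of that stretch: the energy there is still 53.2 kcal/mol above the minimum at the product end of the path. The step comes out with a -44.2 kcal/mol reaction energy in electronic energy between the minima at the two ends of the path at B3LYP-D3(BJ)/def2-SVP in the gas phase.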